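For the step `C[N-:2][N+:5]#[C:4]c1cc(F)cc(F)c1.CS(=O)(=O)[C:1]#[N:7]>>CS(=O)(=O)[c:1]1[n:2](C)[n:5][c:4](-c2cc(F)cc(F)c2)[n:7]1`, which bonds form, where does the transition state lie, and how high is the barrier?

A methyl group sits on N2 and a phenyl ring carrying two fluorine atoms sits on C4, with N5 standing between these two atoms; N2 bears a formal negative charge and N5 a formal positive one. In the other molecule a methylsulfonyl group sits on C1, which is triple-bonded to N7. Partner A is `C[N-:2][N+:5]#[C:4]c1cc(F)cc(F)c1`, which bears N2, C4 and N5, and partner B is `CS(=O)(=O)[C:1]#[N:7]`, which bears C1 and N7. As drawn, from left to right, this step is a 1,3-dipolar cycloaddition of a nitrile imine to a cyano group. Two bonds have to form, C4-N7 and N2-C1. The product `Cn1nc(-c2cc(F)cc(F)c2)nc1S(C)(=O)=O` holds a ring of five atoms.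

How long are the two new bonds at the saddle point, and what do they become? The optimised structure, with a single imaginary frequency of 179i cm-1, has C4-N7 at 2.48 Å and N2-C1 at 2.13 Å at the transition state. In the product ring the calculation has C4-N7 at 1.37 Å at the product end of the path and N2-C1 at 1.35 Å.

The bond orders are of Wiberg's kind, in the IAO basis and the charges are IAO charges, at B3LYP-D3(BJ)/def2-SVP. With these measures, how far has each new bond come? The transition state carries a bond order of 0.14 for C4-N7 at the transition state and a bond order of 0.26 for N2-C1. The two triple bonds of the drawing have a bond order of 2.15 for C4-N5 and a bond order of 2.64 for N7-C1. Put against the whole change, C4-N7 has made 10% of its change in bond order, and N2-C1 has made 17% of its change in bond order. Where does this place the saddle point between the two ends of the path? The two forming bonds have made 14% of their change in bond order on average, and the transition state is early. How many stages does the path have? The path has a single stage. In the motion through the saddle point, C4-N7 makes up 51% of the stretching of the two forming bonds in the imaginary mode, and N2-C1 makes up 49% of the stretching of the two forming bonds in the imaginary mode. Which partner gives up electrons on the way there? Partner A has given up 0.21 e of charge at the transition state, and partner B has taken up 0.21 e of charge at the transition state.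

How high is the barrier, then? The setting, unless another is named: electronic energy, ωB97X-D/def2-TZVP//B3LYP-D3(BJ)/def2-SVP, the gas phase, with a barrier measured from the separated molecules. The calculation gives a barrier that comes to -0.2 kcal/mol above the separated molecules, in electronic energy at ωB97X-D/def2-TZVP//B3LYP-D3(BJ)/def2-SVP in the gas phase. The climb comes out as a barrier that comes to 4.6 kcal/mol above the complex of the two partners, in electronic energy at ωB97X-D/def2-TZVP//B3LYP-D3(BJ)/def2-SVP in the gas phase. The separated molecules first bind to a complex that lies 4.8 kcal/mol below them; the saddle point lies above that complex and below the separated molecules: hence the minus sign. Where does the step end? The path closes with a -98.4 kcal/mol reaction energy between the separate, relaxed molecules of the two sides, in electronic energy at ωB97X-D/def2-TZVP//B3LYP-D3(BJ)/def2-SVP in the gas phase.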